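Question: for the step `C[C:4](=[CH2:8])[C:5](F)=[CH2:7].C1CC([CH:3]=[O:9])C1>>C[C:4]1=[C:5](F)[CH2:7][O:9][C@@H:3](C2CCC2)[CH2:8]1`, what barrier and what reaction energy does each level of theory give when all the energies rest on geometries from one optimisation?

The ring in which the bonds change has six atoms at the saddle point: C3, O9, C7, C5, C4 and C8. In `[CH2:8]=[C:4](C)[C:5](=[CH2:7])F`, C4 carries the methyl group and C5 the fluorine atom, while C8 and C7 are methylene ends. In `[O:9]=[CH:3]C1CCC1`, C3 carries the cyclobutyl group and a double bond to O9. Two bonds form, C8-C3 and C7-O9. C4-C5 rises to a double bond, C8-C4 drops to a single bond, C5-C7 drops to a single bond, and C3-O9 drops to a single bond. The product `C[C:4]1=[C:5](F)[CH2:7][O:9][C@@H:3](C2CCC2)[CH2:8]1` has the methyl group on C4, the fluorine atom on C5 and the cyclobutyl group on C3. As drawn, from left to right, this step is a hetero-Diels-Alder reaction of a diene with a heterodienophile. The saddle point is exo, with cyclobutyl as the reference group.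

The saddle point and the minima on both sides were optimised at B3LYP-D3(BJ)/def2-SVP, and every other level is a single point on those geometries. What does going from the geometry's own level to each of the others do to the barrier? How high is the barrier at each level, and what reaction energy belongs to each? Energies are given in electronic energy at B3LYP-D3(BJ)/def2-SVP in the gas phase and a barrier is counted from the separated molecules, unless something else is named.

The first single point keeps the basis set of the optimisation and brings in another functional, and from B3LYP-D3(BJ)/def2-SVP to ωB97X-D/def2-SVP//B3LYP-D3(BJ)/def2-SVP the barrier, counted from the separated molecules, rises by 3.2 kcal/mol; both barriers are in electronic energy in the gas phase. With that functional and a second basis set, from B3LYP-D3(BJ)/def2-SVP to ωB97X-D/def2-TZVP//B3LYP-D3(BJ)/def2-SVP the barrier, counted from the separated molecules, rises by 6.3 kcal/mol; both barriers are in electronic energy in the gas phase. A third basis set with that functional comes next, and from B3LYP-D3(BJ)/def2-SVP to ωB97X-D/6-311+G(d,p)//B3LYP-D3(BJ)/def2-SVP the barrier, counted from the separated molecules, rises by 4.9 kcal/mol; both barriers are in electronic energy in the gas phase. The remaining level brings one further functional, and from B3LYP-D3(BJ)/def2-SVP to M06-2X/def2-TZVP//B3LYP-D3(BJ)/def2-SVP the barrier, counted from the separated molecules, rises by 5.9 kcal/mol; both barriers are in electronic energy in the gas phase.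

Now the barriers themselves, in the same order. The calculation gives the step a 22.9 kcal/mol barrier above the separated molecules, in electronic energy at B3LYP-D3(BJ)/def2-SVP in the gas phase. The first single point yields a 26.1 kcal/mol barrier above the separated molecules, in electronic energy at ωB97X-D/def2-SVP//B3LYP-D3(BJ)/def2-SVP in the gas phase. The second carries a 29.2 kcal/mol barrier above the separated molecules, in electronic energy at ωB97X-D/def2-TZVP//B3LYP-D3(BJ)/def2-SVP in the gas phase. The third returns a 27.8 kcal/mol barrier above the separated molecules, in electronic energy at ωB97X-D/6-311+G(d,p)//B3LYP-D3(BJ)/def2-SVP in the gas phase. The fourth assigns the step a 28.8 kcal/mol barrier above the separated molecules, in electronic energy at M06-2X/def2-TZVP//B3LYP-D3(BJ)/def2-SVP in the gas phase.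

Next, the two ends of the step, in that order again. The optimised structures start the series with a reaction energy that comes to -28.0 kcal/mol between the separate, relaxed molecules of the two sides, in electronic energy at B3LYP-D3(BJ)/def2-SVP in the gas phase. The first single point yields a reaction energy that comes to -33.7 kcal/mol between the separate, relaxed molecules of the two sides, in electronic energy at ωB97X-D/def2-SVP//B3LYP-D3(BJ)/def2-SVP in the gas phase. The second carries a reaction energy that comes to -26.3 kcal/mol between the separate, relaxed molecules of the two sides, in electronic energy at ωB97X-D/def2-TZVP//B3LYP-D3(BJ)/def2-SVP in the gas phase. The third returns a reaction energy that comes to -26.9 kcal/mol between the separate, relaxed molecules of the two sides, in electronic energy at ωB97X-D/6-311+G(d,p)//B3LYP-D3(BJ)/def2-SVP in the gas phase. The fourth closes the series with a reaction energy that comes to -27.6 kcal/mol between the separate, relaxed molecules of the two sides, in electronic energy at M06-2X/def2-TZVP//B3LYP-D3(BJ)/def2-SVP in the gas phase.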